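`[Rh+2:4]<-1<-2<-3<-4(<-[n:1]5c(c6ccccc6cc5-c5nccc[cH:6]5)CC)(<-[cH-]5[cH]1[cH]4[cH]3[cH]25)[O:5]C(=[O:3])C(C)(C)C`

How high is the barrier when rhodium takes the pyridine carbon C6 of this ligand? The step runs as follows: `[Rh+2:4]<-1<-2<-3<-4(<-[n:1]5c(c6ccccc6cc5-c5nccc[cH:6]5)CC)(<-[cH-]5[cH]1[cH]4[cH]3[cH]25)[O:5]C(=[O:3])C(C)(C)C>>[Rh+2:4]<-1<-2<-3<-4<-5(<-[cH-]6[cH]4[cH]3[cH]1[cH]62)(<-[O:5]=C(C(C)(C)C)[OH:3])[c:6]1c(nccc1)-c1cc2c(c(CC)[n:1]15)cccc2`. What happens here is a metalation of an aromatic carbon by rhodium, with the proton passed to a bound carboxylate. In the drawing Rh4-C6 and H6-O3 form while C6-H6 breaks. The origin of both energies and geometries is a neural network potential, OrbMol v2. Arrows in the drawing mark ligand atoms that lend electrons to the metal, and neighbouring carbons with arrows are held side-on as one unit. At the start Rh4 carries cyclopentadienyl and pivalate. The organic ligand sits on the metal through N1 of its isoquinoline ring, whose neighbouring carbon carries an ethyl group, and the pyridine ring hangs on the other carbon beside N1. Pivalate lies on Rh4 through O5, with O3 unattached to the metal. The drawing leaves it out, but at the start C6 is in contact with Rh4. Opening the carboxylate chelate comes before this step and is not in the barrier. Rh4, C6, H6, O3, the carboxylate carbon and O5 make up the six-membered ring along which the hydrogen travels, and the finish holds a new five-membered ring through Rh4, N1 and C6.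

A blind forecast came first; it saw a note on the starting form, the drawing and the kind of step, and no number. The forecaster took the contact at C6 to mean that pivalate already sat on the cationic metal through O5 alone, leaving O3 free and basic, and judged that the cost of opening the chelate was largely paid in the starting minimum. It counted the electron-poor pyridine ring, which made H6 fairly acidic, the plain cyclopentadienyl ring, which left the metal electrophilic, and the well-organised cyclic transition state in favour of a low saddle point. Against these it set the ethyl group beside N1, which pressed on the ring on the metal and resisted planarising the new metallacycle, at the price of some extra barrier and a less favourable product. It therefore looked for a modest barrier and, with a strong bond from rhodium to the aryl carbon gained and the neutral acid kept on the metal through its carbonyl oxygen, a mildly downhill step. It pictured a fairly central saddle point, with the bond from Rh4 to C6 nearly formed, C6-H6 well stretched and the proton roughly shared between C6 and O3.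

OrbMol v2 approximates ωB97M-V/def2-TZVPD; a small network taught at this level on like steps corrected the electronic energies. The whole holds a single positive charge, and no counterion was included. Counting starts at the starting form, with gas-phase electronic energy. The calculation places on this path a saddle point 4.0 kcal/mol above the start. The barrier is that of a single starting conformer. The guess of 11.0 kcal/mol for the barrier was 7.0 kcal/mol too high. The electronic energies include no zero-point energy, and a hydrogen moves in this step. The end lies 16.8 kcal/mol below the start, which leaves a return barrier of 20.8 kcal/mol. On the end minus the start the forecaster gave -5.0 kcal/mol, which is 11.8 kcal/mol too high.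

The geometry begins with the bond to the metal. Rh4-C6 is 2.19 Å at the top, against 2.46 Å at the outset and 2.02 Å at the finish. For Rh4-C6 at the saddle the guess came to 2.20 Å, 0.01 Å too long. The pivalate stays on the metal throughout the step. Rh4-O5 passes from 2.02 Å through 2.06 Å at the top to 2.13 Å. The angles describe the two rings around Rh4. The angle O5-Rh4-C6 is 100° at the top, and at the top the angle N1-Rh4-C6 is 78°, at the finish 80°. The path of the hydrogen comes last, from O3 back to C6. H6-O3 is 1.40 Å at the top and 0.98 Å at the finish. The angle C6-H6-O3 measures 168° at the top. C6-H6 is 1.09 Å at the outset and 1.26 Å at the top. The guess for C6-H6 in the transition state, 1.33 Å, was 0.07 Å too long.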